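Good morning, everyone, and please keep your eyes on the two molecules as drawn. What sits on the reacting atoms? In `CC[CH:2]=[C:4]=O` an ethyl group sits on C2, and C2 carries a double bond to C4, which also holds a doubly bonded oxygen. In `[O:6]=[C:9]=CC(F)(F)F` C9 carries a double bond to O6, and its other neighbour is the carbon bearing the trifluoromethyl group. Now look at `CC[C@H:2]1[C:4](=O)[O:6]/[C:9]1=C\C(F)(F)F`, whose ring has four members: three carbons and one oxygen. What must change to get there? C2-C9 forms and C4-O6 forms, while C2-C4 drops to a single bond and C9-O6 drops to a single bond. The step drawn here, read from left to right, is a [2+2] cycloaddition of two ketenes to a 4-alkylidene beta-lactone (the diketene type).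

The saddle point and the minima on both sides were optimised at B3LYP-D3(BJ)/def2-SVP, and every other level you meet today is a single point on those geometries. So what is open? How high is the barrier, what is the reaction energy, and how far does each number differ from level to level? What follows is electronic energy at B3LYP-D3(BJ)/def2-SVP in the gas phase wherever nothing else is named, with each barrier counted from the separated molecules.

How high, then? The calculation gives a barrier of 13.1 kcal/mol in electronic energy above the separated molecules at B3LYP-D3(BJ)/def2-SVP in the gas phase. For the two sides of the step you get a -30.0 kcal/mol reaction energy in electronic energy between the separate, relaxed molecules of the two sides at B3LYP-D3(BJ)/def2-SVP in the gas phase.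

Now take M06-2X/6-31G(d). Here the step has a barrier of 13.0 kcal/mol in electronic energy above the separated molecules at M06-2X/6-31G(d)//B3LYP-D3(BJ)/def2-SVP in the gas phase. Its two sides come out with a -35.1 kcal/mol reaction energy in electronic energy between the separate, relaxed molecules of the two sides at M06-2X/6-31G(d)//B3LYP-D3(BJ)/def2-SVP in the gas phase. What is the shift? Going from B3LYP-D3(BJ)/def2-SVP to M06-2X/6-31G(d)//B3LYP-D3(BJ)/def2-SVP, in electronic energy in the gas phase, moves the barrier, counted from the separated molecules, by 0.2 kcal/mol, which counts as about the same.

Change the basis set alone, and what comes out? This time you read a barrier of 14.5 kcal/mol in electronic energy above the separated molecules at M06-2X/def2-TZVP//B3LYP-D3(BJ)/def2-SVP in the gas phase. The two sides stand at a -28.4 kcal/mol reaction energy in electronic energy between the separate, relaxed molecules of the two sides at M06-2X/def2-TZVP//B3LYP-D3(BJ)/def2-SVP in the gas phase. And the shift? Going from B3LYP-D3(BJ)/def2-SVP to M06-2X/def2-TZVP//B3LYP-D3(BJ)/def2-SVP, in electronic energy in the gas phase, raises the barrier, counted from the separated molecules, by 1.4 kcal/mol.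

Next comes a different level altogether, ωB97X-D/6-311+G(d,p). You now have a barrier of 13.3 kcal/mol in electronic energy above the separated molecules at ωB97X-D/6-311+G(d,p)//B3LYP-D3(BJ)/def2-SVP in the gas phase, and for the two sides a -29.5 kcal/mol reaction energy in electronic energy between the separate, relaxed molecules of the two sides at ωB97X-D/6-311+G(d,p)//B3LYP-D3(BJ)/def2-SVP in the gas phase. Going from B3LYP-D3(BJ)/def2-SVP to ωB97X-D/6-311+G(d,p)//B3LYP-D3(BJ)/def2-SVP, in electronic energy in the gas phase, moves the barrier, counted from the separated molecules, by 0.2 kcal/mol, which counts as about the same.

Again, change the basis set alone. The step then shows a barrier of 14.9 kcal/mol in electronic energy above the separated molecules at ωB97X-D/def2-TZVP//B3LYP-D3(BJ)/def2-SVP in the gas phase. Its two sides give a -29.1 kcal/mol reaction energy in electronic energy between the separate, relaxed molecules of the two sides at ωB97X-D/def2-TZVP//B3LYP-D3(BJ)/def2-SVP in the gas phase. Going from B3LYP-D3(BJ)/def2-SVP to ωB97X-D/def2-TZVP//B3LYP-D3(BJ)/def2-SVP, in electronic energy in the gas phase, raises the barrier, counted from the separated molecules, by 1.7 kcal/mol.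

Which level remains? There is one more, and with it you find a barrier of 13.6 kcal/mol in electronic energy above the separated molecules at ωB97M-V/def2-TZVP//B3LYP-D3(BJ)/def2-SVP in the gas phase. The two sides finish at a -30.1 kcal/mol reaction energy in electronic energy between the separate, relaxed molecules of the two sides at ωB97M-V/def2-TZVP//B3LYP-D3(BJ)/def2-SVP in the gas phase. Write down the shift as well: going from B3LYP-D3(BJ)/def2-SVP to ωB97M-V/def2-TZVP//B3LYP-D3(BJ)/def2-SVP, in electronic energy in the gas phase, moves the barrier, counted from the separated molecules, by 0.4 kcal/mol, which counts as about the same.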